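Bonds to make and break, read off `C[N+:4](=[CH2:3])[CH-:1][C:5]1=[C:10]([CH3:9])CCC1>>C[N:4]([CH3:3])/[CH:1]=[C:5]1/CCC[C:10]1=[CH2:9]`: H9-C3 is the new bond, and H9-C9 is lost. As drawn, from left to right, this step is a [1,6] shift of hydrogen from a methyl group, cis to the dipole on the far carbon of the vinyl group, to the methylene end of a vinyl azomethine ylide, giving an N-methyl-1-aminodiene.

Left side first, the ylide `[CH2:3]=[N+:4](C)[CH-:1][C:5]1=[C:10]([CH3:9])CCC1`. N4 has a formal plus charge and three neighbours: a methyl group, C1, and C3, to which it is double-bonded. C3 is a methylene end, with two hydrogens and N4 as its partners. C1 has the formal minus charge, one hydrogen, and bonds to N4 and C5. C5 and C10 are the double-bonded pair of a five-membered ring of carbon atoms, closed by three methylene groups. C9 is a methyl group on C10, and H9 is one of its three hydrogens.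

Right side, the aminodiene `[CH2:9]=[C:10]1CCC/[C:5]1=[CH:1]/[N:4](C)[CH3:3]`, which has no formal charge. H9 passes from C9 to C3. N4 now bears two methyl groups, C3 among them, and C9 is a methylene end on C10. N4-C3 drops to a single bond, and C5-C10 drops to a single bond. C1-C5 rises to a double bond, and C9-C10 rises to a double bond. The diene chain runs C1, C5, C10, C9, with N4 on its C1 end.

All energies are electronic energies in the gas phase; one set of geometries, optimised at B3LYP-D3(BJ)/def2-SVP, serves both levels; each reaction energy is taken between the reactant and the product, each at its lowest located minimum. For this step the calculation gives a reaction energy of -22.4 kcal/mol at M06-2X/def2-TZVP and of -24.4 kcal/mol at ωB97M-V/def2-TZVP; that is a shift of -2.0 kcal/mol. Within the class, over 127 counted steps, the shift has a median of -1.7 kcal/mol, eight of ten from -2.6 kcal/mol to -1.0 kcal/mol; this step, one of those counted, lies inside that span. On a further step of the class, the class's rule gives that step's reaction energy at ωB97M-V/def2-TZVP as the one at M06-2X/def2-TZVP less 1.7 kcal/mol; 0.9 kcal/mol is the margin (how far that span reaches from its median); the margin tells how well the one level can stand in for the other in this class, not how accurate either is; 0.9 kcal/mol of margin on a median of 1.7 kcal/mol is more than half: what carries to a further step is the direction of the shift more than its size. On this step: -22.4 kcal/mol less 1.7 kcal/mol gives -24.1 kcal/mol; the calculation at ωB97M-V/def2-TZVP has -24.4 kcal/mol; the difference, 0.3 kcal/mol, is inside the margin; taken over unchanged, the value at M06-2X/def2-TZVP would lie 2.0 kcal/mol from the one at ωB97M-V/def2-TZVP.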